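`c1(c2n(ccn2)cc(Oc2ccc(N(C(Nc3cc(C(C)(C)C)nn3-c3ccccc3)=O)C[CH:1]=[CH2:8])[c:4]c2C)n1)NC1CC1`

How close do C4 and C1 stand at the saddle point, and what does reaching it cost? I write the step down: `c1(c2n(ccn2)cc(Oc2ccc(N(C(Nc3cc(C(C)(C)C)nn3-c3ccccc3)=O)C[CH:1]=[CH2:8])[c:4]c2C)n1)NC1CC1>>n1ccn2c1c(NC1CC1)nc(c2)Oc1ccc2N(C(Nc3cc(C(C)(C)C)nn3-c3ccccc3)=O)C[C@@H:1]([CH2:8])[c:4]2c1C`

The reaction is a five-membered ring closure by an aryl radical onto an allyl group.

I read the reactant. C4 is the open ring carbon, and it carries the radical. It bears no hydrogen. One neighbour of C4 is the ring carbon with the methyl group. The other neighbour is the ring carbon with the nitrogen. That nitrogen bears the allyl group and a carbonyl group. In the allyl group, C1 is the inner alkene carbon and C8 is the terminal methylene. So the tether runs from C4 through the ring carbon, the nitrogen and a methylene group to C1.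

I commit to the bond list. C1-C4 forms. C8-C1 drops to a single bond. In the product, C8 carries the radical and is bonded to C1.

Two questions are open now. How far apart are C1 and C4 in the transition structure? How much has C8-C1 stretched there?

I begin with C8-C1 of length 1.32 Å at the reactant end. Next I set down C1-C4 at 2.27 Å in the transition structure, beside C8-C1 at 1.35 Å at the saddle point. Then I have C1-C4 of length 1.52 Å at the path's end and C8-C1 at 1.48 Å at the product end of the path.

Now I turn to the energy: gas-phase electronic energy is meant, measured from the minimum on the reactant side. Geometries and energies stem from OrbMol v2, a neural network potential. How high is the climb? I write down a barrier that comes to 4.2 kcal/mol. Where does the step finish? I close with a -31.6 kcal/mol reaction energy between the two end minima. The path was followed from one starting conformer. The potential aims to copy ωB97M-V/def2-TZVPD.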